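Which bonds are made and broken, and between which atoms, in the step `FC(F)C[C:1](CC(F)F)=[O+:7][O-:6].[OH2:4]>>FC(F)C[C:1](CC(F)F)([O:7][OH:6])[OH:4]`? The step drawn here, read from left to right, is an addition of the O-H bond of a single water or alcohol molecule across a carbonyl oxide, computed in the gas phase. Two bonds form and one breaks: C1-O4 is a new bond, O6-H4 is a new bond, and O4-H4 breaks. On the reactant side stand two molecules. The carbonyl oxide has C1 joined by a double bond to O7, and O7 in turn carries O6; O7 bears the formal positive charge and O6 the formal negative charge. C1 also carries two identical difluoroethyl groups, each attached through its methylene carbon and ending in a carbon with two fluorine atoms and one hydrogen. The partner is a water molecule, its oxygen O4 bearing H4 and a second hydrogen. On the product side stands one molecule with no formal charges. H4 passes from O4 to O6, and O6 is now the terminal oxygen of a hydroperoxy group attached to C1 through O7. C1-O7 drops to a single bond. O4, with its remaining hydrogen, is the oxygen of a hydroxyl group on C1. C1 now has four single bonds: to O4, to O7 and to the two methylene carbons.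

The geometries come from B3LYP-D3(BJ)/def2-SVP and stay the same at both levels; by reaction energy is meant the difference between the separate, relaxed molecules of the two sides; the comparison is of electronic energies in the gas phase. For this step the calculation gives a reaction energy of -49.4 kcal/mol at M06-2X/def2-TZVP and of -47.7 kcal/mol at ωB97M-V/def2-TZVP: the reaction energy shifts by +1.7 kcal/mol. Over 95 counted steps of this class, the median shift is +1.6 kcal/mol, with eight of ten between +0.5 kcal/mol and +2.2 kcal/mol; this step, one of those counted, lies inside that span. As to a further step of the class, add 1.6 kcal/mol to its reaction energy at M06-2X/def2-TZVP to estimate the one at ωB97M-V/def2-TZVP, usually to within 1.1 kcal/mol (how far that span reaches from its median); the margin is on the shift between the two levels alone, not on how accurate either level is. On this step: -49.4 kcal/mol plus 1.6 kcal/mol gives -47.8 kcal/mol; at ωB97M-V/def2-TZVP the calculation gives -47.7 kcal/mol, a gap of 0.1 kcal/mol, inside the margin.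

How often such an estimate holds was counted on some computed cases of the class; for further cases it may hold less often.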